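Which bonds does `CC[C:2]#[N+:8][CH-:1]/[CH:6]=[N:5]/C>>CC[c:2]1[n:8][cH:1][cH:6][n:5]1C` make and break, and what stands at the reacting atoms? As drawn, from left to right, this step is a ring closure of a C-imidoyl nitrile ylide to an imidazole. C2-N5 is the one bond that has to be made, and no bond has to be broken. The reactant is an open chain that runs C2, N8, C1, C6, N5: a triple bond joins C2 to N8, N8 bears the positive formal charge, C1 bears the negative formal charge, and a double bond joins C6 to N5. C2 carries an ethyl group at one end of this chain, and N5 carries a methyl group at the other. The new bond C2-N5 closes a ring between these two ends. In a Kekulé drawing of the product, C2-N8 drops to a double bond, C1-C6 rises to a double bond, and C6-N5 drops to a single bond. The product, an imidazole, is a five-membered ring of three carbons and two nitrogens, and its drawing holds no formal charge. Throughout this class one molecule becomes another; the geometries, the harmonic frequencies and the energies all come from one level, B3LYP-D3(BJ)/def2-SVP in the gas phase; each reaction energy is the difference between the reactant and the product, each at its lowest located minimum: what the product side has, less what the reactant side has; free energies are for ideal gases at 298.15 K, each species at 1 atm; the entropy term of a correction is minus that temperature times the change of entropy, so a loss of entropy gives it a plus sign. This step has an electronic reaction energy of -58.9 kcal/mol; in free energy it stands at -54.7 kcal/mol: a correction of +4.2 kcal/mol. The correction splits into +2.0 kcal/mol from zero-point energy and thermal enthalpy and +2.2 kcal/mol from the entropy term. Across all classes, over 17,607 computed steps in which one molecule becomes another (none larger than 26 non-hydrogen atoms), the corrections have +0.1 kcal/mol as their median, and four in five of them lie from -1.6 kcal/mol to +3.1 kcal/mol; a step of an unknown class can go by the rule by the count of molecules: its electronic reaction energy alone, with a margin of 3.0 kcal/mol. In this one class 77 steps are counted: median correction +4.9 kcal/mol, four fifths of them between +3.8 kcal/mol and +5.8 kcal/mol; the step told here stands inside that range. The reaction energy in free energy of a further step of this class is estimated as its electronic reaction energy plus 4.9 kcal/mol, the margin being 1.1 kcal/mol (how far that range reaches from its median: at least four in five of the counted steps stay within that margin); such a margin covers the correction alone and says nothing of how accurate either reaction energy is. Worked on this step, the rule by the count of molecules keeps -58.9 kcal/mol; the calculation has -54.7 kcal/mol; the two lie 4.2 kcal/mol apart, outside the count's margin of 3.0 kcal/mol. The class's rule on this step: -58.9 kcal/mol plus 4.9 kcal/mol gives -54.0 kcal/mol, which lies 0.7 kcal/mol from the computed -54.7 kcal/mol, inside the class's margin of 1.1 kcal/mol; on this step the class's rule is the closer of the two. B3LYP-D3(BJ)/def2-SVP puts this step's electronic reaction energy too high: on the same geometries ωB97M-V/def2-TZVP gives -66.1 kcal/mol.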